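`Cl[C:3]#[N+:2][N-:1]c1ccccc1.CC[C:4](C)=[CH2:6]`

What happens to the barrier when the ethyl group on C4 gives way to an acetyl group?

The ethyl member is drawn as `Cl[C:3]#[N+:2][N-:1]c1ccccc1.CC[C:4](C)=[CH2:6]>>CC[C@@:4]1(C)[N:1](c2ccccc2)[N:2]=[C:3](Cl)[CH2:6]1`. The acetyl member is the same reaction with `[CH2:6]=[C:4](C)C(C)=O` as the partner of `Cl[C:3]#[N+:2][N-:1]c1ccccc1`. In both, N1 carries the phenyl group and C3 the chlorine, while C6 is a methylene end and C4 bears a methyl group beside the varied group. Two bonds form, N1-C4 and C3-C6, while C6-C4 drops to a single bond and N2-C3 drops from a triple to a double bond. The product has a ring of five atoms: N1, N2 and C3 from one molecule, C6 and C4 from the other. The varied group therefore sits directly on an atom that gains a bond, and in the acetyl member a carbonyl carbon is attached to C4.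

Three things are open. Does the barrier change? Do the reacting atoms carry different charges? Do the two new bonds share the change differently?

The barrier comes first. Here the level is ωB97M-V/def2-TZVP//B3LYP-D3(BJ)/def2-SVP in the gas phase, energies are told in electronic energy and a barrier is measured from the separated molecules, save where something else is named. From the acetyl member to the ethyl member the barrier in electronic energy above the separated molecules at ωB97M-V/def2-TZVP//B3LYP-D3(BJ)/def2-SVP in the gas phase goes up by 5.9 kcal/mol, from -2.7 kcal/mol to 3.2 kcal/mol.

Where on the path do the two transition states stand? In the acetyl member the transition state has the carbonyl group turned s-trans to the reacting C6-C4 double bond. By bond order is meant the Wiberg bond order in the IAO basis, by charge the IAO charge, at B3LYP-D3(BJ)/def2-SVP. The transition state is early in both members. As for the progress of the forming bonds, the two members are about the same in the mean share of their change in bond order that the two forming bonds have made and the charge on C3, all at the transition state.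

The varied group stands on C4. What charge does that atom carry in each member? The charge on C4 at the transition state of the acetyl member, -0.02 e, is more negative than that at the transition state of the ethyl member, 0.05 e.

N1 is the atom that meets C4. How does its charge compare between the members? The charge on N1 at the transition state of the acetyl member, -0.17 e, is more positive than that at the transition state of the ethyl member, -0.20 e.

The remaining alkene atom is C6, the partner of C3. What charge does the methylene end carry? The charge on C6 at the transition state of the ethyl member, -0.31 e, is more negative than that at the transition state of the acetyl member, -0.27 e.

How evenly do the two bonds change in each member? The synchronicity at the transition state of the ethyl member, 0.77, is larger than that at the transition state of the acetyl member, 0.65.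

Where does the step end, once the ring is closed? The reaction energy in electronic energy between the separate, relaxed molecules of the two sides at ωB97M-V/def2-TZVP//B3LYP-D3(BJ)/def2-SVP in the gas phase for the acetyl member, -74.9 kcal/mol, and that for the ethyl member, -75.5 kcal/mol, are about the same.

One last question remains: what do the barriers come to with the energies taken at the level of the geometries? The barrier in electronic energy above the separated molecules at B3LYP-D3(BJ)/def2-SVP in the gas phase for the acetyl member, -7.7 kcal/mol, is lower than that for the ethyl member, -1.5 kcal/mol.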